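Look at what is drawn first: `CC[C:5]#[N+:8][CH2-:6].C[C:2]#[C:3]c1c(F)c(F)c(F)c(F)c1F>>CC[C:5]1=[N:8][CH2:6][C:3](c2c(F)c(F)c(F)c(F)c2F)=[C:2]1C`. The partner `[CH2-:6][N+:8]#[C:5]CC` brings an ethyl group on C5 and a methylene end at C6, and the alkyne `C[C:2]#[C:3]c1c(F)c(F)c(F)c(F)c1F` brings a methyl group on C2 and an aryl group on C3. Two bonds form, C5-C2 and C6-C3. The product `CC[C:5]1=[N:8][CH2:6][C:3](c2c(F)c(F)c(F)c(F)c2F)=[C:2]1C` holds a five-membered ring. The one change in the pair is the aryl group on C3, an atom that gains a bond: the pentafluorophenyl group in one member, the 4-bromophenyl group in the other, whose alkyne is `CC#Cc1ccc(Br)cc1`.

The forecaster reasoned that electrons would flow from the methylene end of the first partner into the empty orbital of the alkyne. Anything that pulled that orbital down should ease the approach. The forecaster expected five fluorines to depress it strongly. It reasoned that the 4-bromophenyl ring would offer only a mild pull. The forecaster expected the pentafluorophenyl member to have the lower barrier and put a figure on the gap.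

Unless something else is named, barriers are counted from the complex of the two partners and given in electronic energy, in the gas phase, at ωB97M-V/def2-TZVP//B3LYP-D3(BJ)/def2-SVP. On the order of the two members: the blind forecast that the pentafluorophenyl member would have the lower barrier holds: the barrier in electronic energy above the complex of the two partners at ωB97M-V/def2-TZVP//B3LYP-D3(BJ)/def2-SVP in the gas phase for the 4-bromophenyl member, 14.8 kcal/mol, is higher than that for the pentafluorophenyl member, 11.1 kcal/mol. The blind forecast of 3.0 kcal/mol for the gap by which the pentafluorophenyl member would lie below the other, both barriers taken in electronic energy above the complex of the two partners at ωB97M-V/def2-TZVP//B3LYP-D3(BJ)/def2-SVP in the gas phase, came out 0.7 kcal/mol too small, which counts as a hit. Stated from one member to the other, the barrier in electronic energy above the complex of the two partners at ωB97M-V/def2-TZVP//B3LYP-D3(BJ)/def2-SVP in the gas phase of the 4-bromophenyl member lies 3.7 kcal/mol above that of the pentafluorophenyl member.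

Now the transition states, one bond at a time. The aryl group stands on C3. The bond to ask about next is C6-C3, the one that reaches that carbon. C6-C3 at the transition state of the pentafluorophenyl member, 2.65 Å, is longer than that bond at the transition state of the 4-bromophenyl member, 2.60 Å. The other new bond is C5-C2, at the carbon that bears the methyl group. The bond orders are of Wiberg's kind, in the IAO basis, at B3LYP-D3(BJ)/def2-SVP. For C5-C2 and for how far the bonds have come, the two members are about the same in the C5-C2 distance, the mean share of their change in bond order that the two forming bonds have made and the synchronicity, all at the transition state. Each member also has its two distances to set against each other: C6-C3 at the transition state of the pentafluorophenyl member, 2.65 Å, is longer than C5-C2, 2.33 Å. In the other member, C6-C3 at the transition state of the 4-bromophenyl member, 2.60 Å, is longer than C5-C2, 2.34 Å. Placed on the path, the transition state is early in both members.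

Where the step ends comes next, at the closed ring: the reaction energy in electronic energy between the minima at the two ends of the path at ωB97M-V/def2-TZVP//B3LYP-D3(BJ)/def2-SVP in the gas phase for the pentafluorophenyl member, -92.4 kcal/mol, is lower than that for the 4-bromophenyl member, -89.1 kcal/mol. Two other barriers stand beside those already named. One is a barrier of 9.2 kcal/mol in electronic energy above the complex of the two partners at B3LYP-D3(BJ)/def2-SVP in the gas phase for the pentafluorophenyl member. The other is a barrier of 13.2 kcal/mol in electronic energy above the complex of the two partners at B3LYP-D3(BJ)/def2-SVP in the gas phase for the 4-bromophenyl member.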